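Across this step every bond stays in place, every ring keeps its atoms, and start and end share one drawing: `COc1[cH:7][c:3]([c:5]([Cl:9])cc1)-[c:10]1[cH:6]c2ncnc(c2c[c:2]1[Cl:8])N1CCN(CC1)C(c1ccc([N+](=O)[O-])o1)=O`. The moving part is C3-C10, the single bond from a methoxy-bearing benzene ring to the benzene half of a quinazoline. The energies and structures were obtained with OrbMol v2, which is a neural network potential. The methoxy group stands on the carbon bonded to C7, while the quinazoline carries a piperazine on its pyrimidine ring, and the far nitrogen of that piperazine bears a carbonyl leading to a nitrofuran. The motion is the passage of two joined aromatic rings through a common plane. Of the four atoms beside the axis, C5 bears a chlorine, C7 bears a hydrogen, C2 bears a chlorine and C6 bears a hydrogen. Going through the plane brings C5 past C6 and C7 past C2. A second flat form, C5 beside C2, was left out.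

The forecaster read the axis as that of a biaryl with a chlorine and a hydrogen flanking it on each ring, and reasoned that the rings began far from coplanar, for each chlorine was too large to lie beside the other ring and conjugation across the bond was too weak to compete. It judged the start strongly twisted, a little short of perpendicular. The forecaster saw that the assigned passage avoided chlorine against chlorine yet pressed each chlorine against a hydrogen of the other ring, both at once. It expected the molecule to ease those contacts by opening the angles at C3 and C10, stretching the central bond, bending the chlorines outward and puckering the rings a little. It gave little weight to the neighbours of H7 and H6, let the methoxy group turn away, and treated the piperazine and nitrofuran amide as spectators. Regained conjugation in the flat form, it reasoned, offset the cost only slightly, and it settled on a barrier that was substantial yet well short of what locks an axis for good.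

Each geometry below is read from the computed path, point by point, in the order the rotation meets them. How do the rings stand along the path? The twist of one ring against the other is about 75° before the turn, 2° in the transition state and about 80° after the turn. The guess for the twist at the start, 71°, lay about 4° too narrow. What happens to the axis and its flanking angle? C3-C10 goes from 1.49 Å through 1.51 Å in the transition state to 1.49 Å. The angle C3-C10-C2 runs from 121° before the turn to 127° at the transition state and to 121° after the turn. The potential was trained to match ωB97M-V in def2-TZVPD. Where does the torsion stand at the top? At the transition state the torsion angle C5-C3-C10-C2 comes to -177°. Which contacts mark the passage? At the transition state, where C5 meets C6, Cl9···H6 is down to 2.19 Å. Where C7 passes C2, the nearest approach is H7···Cl8 at 2.17 Å. How much does the passage cost? Barriers start from the first minimum, as gas-phase electronic energy. The rotation demands a climb of 18.8 kcal/mol to the saddle point. The path started from one initial conformer. The guess of 15.0 kcal/mol for the barrier proved 3.8 kcal/mol too low. How do the two minima compare? The end minus the start is 0.4 kcal/mol, too little to call one the lower.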